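`C[C@:7]1(c2cc(F)cc(F)c2)[CH:2]=[CH:3][CH2:5]1`

The bonds at stake are C7-C5, C7-C2, C3-C5 and C2-C3, in the reaction `C[C@:7]1(c2cc(F)cc(F)c2)[CH:2]=[CH:3][CH2:5]1>>C/[C:7](c1cc(F)cc(F)c1)=[CH:2]/[CH:3]=[CH2:5]`. The step drawn here, read from left to right, is an electrocyclic ring opening of a cyclobutene.

What is the reactant? It is `C[C@:7]1(c2cc(F)cc(F)c2)[CH:2]=[CH:3][CH2:5]1`, a four-membered all-carbon ring made up of C7, C2, C3 and C5. C2 and C3 carry the ring's one double bond, and each of them bears one hydrogen. C5 is a methylene carbon, joined to C3 and C7. C7 is the quaternary ring carbon: inside the ring it is bonded to C2 and C5, and outside it to a methyl group and to a phenyl ring with a fluorine atom at each meta position. With four different groups on it, C7 is a stereocentre, and its configuration is drawn in the reactant.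

Which bond is lost, and which are rewritten? C7-C5 breaks: it is the one bond that goes, and it joins the substituted ring carbon to the methylene carbon. Nothing forms between atoms that were apart. C7-C2 rises to a double bond, C3-C5 rises to a double bond, and C2-C3 drops to a single bond.

What is new in the product? It is `[CH2:5]=[CH:3]/[CH:2]=[C:7](/C)c1cc(F)cc(F)c1`, an open chain of four carbons with two double bonds linked by C2-C3. C5 is now a terminal methylene end. C7 keeps its methyl group and its difluorophenyl ring, but it is a stereocentre no longer. The new C7-C2 double bond has a drawn geometry instead: the methyl group and C3 stand on opposite sides of it.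

On geometries from B3LYP-D3(BJ)/def2-SVP throughout: electronic energies in the gas phase, with barriers from the reactant at its lowest located minimum. At B3LYP-D3(BJ)/def2-SVP this step's barrier is 32.8 kcal/mol, at ωB97M-V/def2-TZVP 37.3 kcal/mol: a move by +4.5 kcal/mol. That move has a median of +3.4 kcal/mol in its class (208 steps computed alike) and runs from +1.7 kcal/mol to +4.7 kcal/mol in eight of ten: this step lies inside that span. What to allow for on a next step of this class computed alike: 1.7 kcal/mol around the barrier at B3LYP-D3(BJ)/def2-SVP with the class's median added, as in eight of ten or more of these steps. Held against this step: the sum, 36.2 kcal/mol, lies 1.1 kcal/mol from the barrier at ωB97M-V/def2-TZVP, 37.3 kcal/mol: inside the allowance.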